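I start from the drawing: `CC[C:2](=[CH2:1])[C:7](=[OH+])/[CH:6]=[CH:3]/C(F)(F)F>>CC[C+:2]1[CH2:1][C@@H:3](C(F)(F)F)[CH:6]=[C:7]1O`. I read the groups around the reacting atoms. C3 carries the trifluoromethyl group and one hydrogen. C1 is a methylene end, doubly bonded to C2. C2 carries the ethyl group and is joined to C7. C7 carries an oxygen, and that oxygen has a hydrogen and the formal positive charge. C6 has one hydrogen and links C7 to C3.

Now the bonds. C1 and C3 are the two ends of the five-carbon chain, so C1-C3 is the bond that must form. It is the one new bond in the drawing. The drawn product has a five-membered ring. Its ring atoms are C1, C2, C7, C6 and C3. As drawn, C1-C2 drops to a single bond. C6-C3 drops to a single bond too, and C7-C6 rises to a double bond. The formal positive charge now stands on C2, and C7 carries a hydroxy group. C3 is a stereocentre in the product, with the trifluoromethyl group, a hydrogen, C1 and C6 on it.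

The step drawn here, read from left to right, is a Nazarov cyclisation.

I have three questions. How high is the climb to the saddle point? From which point do I count it? How far does the number move when the geometries stay and the method changes? I take them in that order.

Energies are given in electronic energy at ωB97M-V/def2-TZVP//B3LYP-D3(BJ)/def2-SVP in the gas phase, unless something else is named, and a barrier is counted from the reactant at its lowest located minimum. The calculation finds a 17.3 kcal/mol barrier in electronic energy above the reactant at its lowest located minimum at ωB97M-V/def2-TZVP//B3LYP-D3(BJ)/def2-SVP in the gas phase.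

Now the starting point. The reactant has its lowest minimum, and the path has a minimum at its reactant end. I treat that second point as a starting point of its own. Taken that way, the same saddle point carries a 15.4 kcal/mol barrier in electronic energy above the minimum at the reactant end of the path at ωB97M-V/def2-TZVP//B3LYP-D3(BJ)/def2-SVP in the gas phase.

Next I hold the geometries and go through the methods. Side by side, the barrier in electronic energy above the reactant at its lowest located minimum in the gas phase, always with the saddle point and the minima on both sides as optimised at B3LYP-D3(BJ)/def2-SVP, comes to 17.0 kcal/mol at B3LYP-D3(BJ)/def2-SVP, 16.4 kcal/mol at B3LYP-D3(BJ)/6-31G(d), 15.2 kcal/mol at PBE0-D3(BJ)/def2-TZVP, 17.2 kcal/mol at ωB97X-D/6-311+G(d,p) and 17.3 kcal/mol at ωB97M-V/def2-TZVP. Now I take each one against the method of the geometry. Set against B3LYP-D3(BJ)/def2-SVP, B3LYP-D3(BJ)/6-31G(d)//B3LYP-D3(BJ)/def2-SVP moves the barrier, counted from the reactant at its lowest located minimum, by 0.6 kcal/mol, which counts as about the same, both in electronic energy in the gas phase. Then, set against B3LYP-D3(BJ)/def2-SVP, PBE0-D3(BJ)/def2-TZVP//B3LYP-D3(BJ)/def2-SVP lowers the barrier, counted from the reactant at its lowest located minimum, by 1.8 kcal/mol, both in electronic energy in the gas phase. And set against B3LYP-D3(BJ)/def2-SVP, ωB97X-D/6-311+G(d,p)//B3LYP-D3(BJ)/def2-SVP moves the barrier, counted from the reactant at its lowest located minimum, by 0.2 kcal/mol, which counts as about the same, both in electronic energy in the gas phase.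

Where does the step lead? The step has a reaction energy in electronic energy between the minima at the two ends of the path at ωB97M-V/def2-TZVP//B3LYP-D3(BJ)/def2-SVP in the gas phase that comes to -17.9 kcal/mol. It also shows a reaction energy in electronic energy between the minima at the two ends of the path at B3LYP-D3(BJ)/def2-SVP in the gas phase that comes to -16.5 kcal/mol.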